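What does "the barrier" of this step mean, and how high is it?

Start with the drawing: `CO[C:8](=O)[C@:1]1(C)[CH:2]=[CH:7][CH:3]=[C:9]1C>>CO[C:8](=O)[C@H:2]1[C:1](C)=[C:9](C)[CH:3]=[CH:7]1`. C1 is a ring carbon that carries a methyl group and the ester group, whose carbonyl carbon is C8. Beside it stand C2, which bears a hydrogen, and C9, which bears the second methyl group. The ring has five atoms. Between the two sides, C8-C1 breaks and C8-C2 forms. C1-C9 rises to a double bond, C7-C3 rises to a double bond, C2-C7 drops to a single bond and C3-C9 drops to a single bond.

The step drawn here, read from left to right, is a [1,5]-sigmatropic shift of an acyl group around a cyclopentadiene ring.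

From the structures one would expect the migrating carbonyl carbon to interact with the diene through its pi system in a bridged transition state, and that should make the climb easier than for an alkyl group. The forecaster reasoned that the product should benefit from losing the quaternary centre at C1 and from gaining a tetrasubstituted double bond between C1 and C9, so the step should be exothermic.

Before any number, fix what it counts. Unless something else is named, an energy here is an electronic energy at ωB97M-V/def2-TZVP on geometries from B3LYP-D3(BJ)/def2-SVP in the gas phase, and a barrier is counted from the reactant at its lowest located minimum.

For the bare electronic energy, the calculation arrives at a 31.8 kcal/mol barrier in electronic energy above the reactant at its lowest located minimum at ωB97M-V/def2-TZVP//B3LYP-D3(BJ)/def2-SVP in the gas phase. The blind forecast of 26.0 kcal/mol for the barrier in electronic energy above the reactant at its lowest located minimum at ωB97M-V/def2-TZVP//B3LYP-D3(BJ)/def2-SVP in the gas phase came out 5.8 kcal/mol too low.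

Now go through the other kinds of energy for this saddle point, one at a time. Zero-point energy comes in next, with a 30.2 kcal/mol barrier in electronic energy with zero-point energy above the reactant at its lowest located minimum at ωB97M-V/def2-TZVP//B3LYP-D3(BJ)/def2-SVP in the gas phase. The enthalpy of activation is the heat taken up at constant pressure in going from the reactant to the saddle point, with the vibrational and thermal terms of both included. For this step the calculation reports a 30.2 kcal/mol barrier in enthalpy above the reactant at its lowest located minimum at ωB97M-V/def2-TZVP//B3LYP-D3(BJ)/def2-SVP in the gas phase. In the harmonic treatment, the two standard states give a 30.5 kcal/mol barrier in free energy (harmonic, 1 atm) above the reactant at its lowest located minimum at ωB97M-V/def2-TZVP//B3LYP-D3(BJ)/def2-SVP in the gas phase and a 30.5 kcal/mol barrier in free energy (harmonic, 1 M) above the reactant at its lowest located minimum at ωB97M-V/def2-TZVP//B3LYP-D3(BJ)/def2-SVP in the gas phase. Treating the low modes after Grimme gives a 30.2 kcal/mol barrier in free energy (low modes after Grimme, 1 atm) above the reactant at its lowest located minimum at ωB97M-V/def2-TZVP//B3LYP-D3(BJ)/def2-SVP in the gas phase and, for the other standard state, a 30.2 kcal/mol barrier in free energy (low modes after Grimme, 1 M) above the reactant at its lowest located minimum at ωB97M-V/def2-TZVP//B3LYP-D3(BJ)/def2-SVP in the gas phase.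

Next, ask where the count starts. The step involves one molecule, and the minimum at the reactant end of the path is a starting point of its own. Counted from there, the electronic energy gives a 31.8 kcal/mol barrier in electronic energy above the minimum at the reactant end of the path at ωB97M-V/def2-TZVP//B3LYP-D3(BJ)/def2-SVP in the gas phase.

Finally, where does the step lead? The calculation has a -1.0 kcal/mol reaction energy in electronic energy between the minima at the two ends of the path at ωB97M-V/def2-TZVP//B3LYP-D3(BJ)/def2-SVP in the gas phase. Beside it stands a -1.5 kcal/mol reaction energy in electronic energy between the minima at the two ends of the path at B3LYP-D3(BJ)/def2-SVP in the gas phase. Last comes a -2.0 kcal/mol reaction energy in electronic energy between the separate, relaxed molecules of the two sides at ωB97M-V/def2-TZVP//B3LYP-D3(BJ)/def2-SVP in the gas phase. The blind forecast of -4.0 kcal/mol for the reaction energy in electronic energy between the separate, relaxed molecules of the two sides at ωB97M-V/def2-TZVP//B3LYP-D3(BJ)/def2-SVP in the gas phase came out 2.0 kcal/mol too low, which counts as a hit.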